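In both reactions the same molecule, `CC(C)/[CH:7]=[S+:1]/[O-:2]`, with C7, S1 and O2 in a row, meets a terminal alkene. The cyclopropyl member has the alkene `C=CC1CC1` and is drawn as `CC(C)/[CH:7]=[S+:1]/[O-:2].C1CC1[CH:3]=[CH2:9]>>CC(C)[C@@H:7]1[S:1][O:2][C@H:3](C2CC2)[CH2:9]1`; the 2-fluorophenyl member has the alkene `[CH2:9]=[CH:3]c1ccccc1F`. On each alkene C9 is a bare methylene end and C3 is the carbon that bears the group, while C7 carries an isopropyl group in both members. Two bonds form, C7-C9 and O2-C3, and a five-membered ring closes, as in the products `CC(C)[C@H:7]1[CH2:9][C@@H:3](C2CC2)[O:2][S:1]1` and `CC(C)[C@H:7]1[CH2:9][C@@H:3](c2ccccc2F)[O:2][S:1]1`. The one change therefore sits directly on C3, an atom that takes on a new bond. Both members are taken along the endo path.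

From the structures one would expect C7-C9 to run ahead of O2-C3, leaving C3 with partial positive or radical character at the transition state. The forecaster reasoned that an aryl ring would stabilise this character by conjugation. It thought a cyclopropyl ring would do so less efficiently. The ortho fluorine was thought to leave that conjugation essentially intact. The forecaster concluded that the 2-fluorophenyl member would have the lower barrier and put a figure on the gap.

Unless something else is named, an energy here is an electronic energy at ωB97M-V/def2-TZVP on geometries from B3LYP-D3(BJ)/def2-SVP in the gas phase, and a barrier is counted from the separated molecules. On the direction of the difference, the blind forecast that the 2-fluorophenyl member would have the lower barrier holds: the barrier in electronic energy above the separated molecules at ωB97M-V/def2-TZVP//B3LYP-D3(BJ)/def2-SVP in the gas phase for the cyclopropyl member, 20.1 kcal/mol, is higher than that for the 2-fluorophenyl member, 15.4 kcal/mol. The blind forecast of 2.0 kcal/mol for the gap by which the 2-fluorophenyl member would lie below the other, both barriers taken in electronic energy above the separated molecules at ωB97M-V/def2-TZVP//B3LYP-D3(BJ)/def2-SVP in the gas phase, came out 2.7 kcal/mol too small. From one member to the other, the barrier in electronic energy above the separated molecules at ωB97M-V/def2-TZVP//B3LYP-D3(BJ)/def2-SVP in the gas phase of the 2-fluorophenyl member lies 4.7 kcal/mol below that of the cyclopropyl member.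

Now the transition states, one bond at a time. By bond order is meant the Wiberg bond order in the IAO basis, at B3LYP-D3(BJ)/def2-SVP. The group stands on C3, and the bond to ask about at that carbon is O2-C3. In the optimised structures, O2-C3 at the transition state of the 2-fluorophenyl member, 2.48 Å, is longer than that bond at the transition state of the cyclopropyl member, 2.34 Å. In terms of bond order, the share of its change in bond order that O2-C3 has made at the transition state of the 2-fluorophenyl member, 19%, is smaller than that at the transition state of the cyclopropyl member, 28%.

The other new bond is C7-C9, at the methylene end. The calculation shows 2.11 Å for C7-C9 and 2.34 Å for O2-C3 at the transition state of the cyclopropyl member, beside 2.11 Å for C7-C9 and 2.48 Å for O2-C3 at the transition state of the 2-fluorophenyl member. The two members are about the same in the C7-C9 distance and the share of its change in bond order that C7-C9 has made, all at the transition state. Within the cyclopropyl case, at the transition state of the cyclopropyl member, C7-C9 is further along than O2-C3, and likewise C7-C9 is further along than O2-C3 at the transition state of the 2-fluorophenyl member. Along the path, the transition state is early in both members.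

The step ends at the ring products, and the reaction energy in electronic energy between the separate, relaxed molecules of the two sides at ωB97M-V/def2-TZVP//B3LYP-D3(BJ)/def2-SVP in the gas phase for the cyclopropyl member, -37.3 kcal/mol, and that for the 2-fluorophenyl member, -36.7 kcal/mol, are about the same. Beside these figures stands one further pair of barriers: the barrier in electronic energy above the separated molecules at B3LYP-D3(BJ)/def2-SVP in the gas phase for the 2-fluorophenyl member, 3.8 kcal/mol, is lower than that for the cyclopropyl member, 8.1 kcal/mol.

How does the O2-C3 distance at the transition state go with the barrier?

In this pair the lower barrier in electronic energy above the separated molecules at ωB97M-V/def2-TZVP//B3LYP-D3(BJ)/def2-SVP in the gas phase goes with the longer O2-C3 distance at the transition state.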